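Take a look at the two partners as drawn, and start with what sits on the atoms that will react. The first is `[CH:8]#[N+:7][NH-:9]`: three atoms in a row, with a carbon C8 bearing one hydrogen, a central N7 with a formal positive charge, and a terminal N9 bearing one hydrogen and a formal negative charge. The second is `CC/[CH:2]=[CH:3]/C`, an alkene whose double bond joins C2 and C3. What hangs on those two carbons? C2 carries an ethyl group, C3 carries a methyl group, and each keeps one hydrogen. The two ends of the double bond therefore differ by a single methylene unit, placed one atom out from the reacting carbon.

Which bonds have to change? Both ends of the three-atom chain must attach to the alkene, and there are two ways to pair them up. On path 1, C8-C3 forms and N9-C2 forms. Written out, that is `[CH:8]#[N+:7][NH-:9].CC/[CH:2]=[CH:3]/C>>CC[C@H:2]1[NH:9][N:7]=[CH:8][C@@H:3]1C`. On path 2, C8-C2 forms and N9-C3 forms. Written out, that is `[CH:8]#[N+:7][NH-:9].CC/[CH:2]=[CH:3]/C>>CC[C@H:2]1[CH:8]=[N:7][NH:9][C@@H:3]1C`. Either way C2-C3 drops to a single bond, N7-C8 drops from a triple to a double bond, and a ring of five atoms closes, made up of C2, C3, C8, N7 and N9. The product of path 1 has N9 on the ethyl-bearing carbon and C8 on the methyl-bearing carbon, and the product of path 2 has these two the other way round.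

What should two such similar ends do to the barriers? The forecaster reasoned that a methyl and an ethyl group would be weak, similar donors. The forecaster judged that neither end of the double bond would be appreciably more nucleophilic than the other. The forecaster expected that the two barriers would come out about the same.

For the energies from here on, unless something else is named, an energy here is an electronic energy at ωB97M-V/def2-TZVP on geometries from B3LYP-D3(BJ)/def2-SVP in the gas phase, and a barrier is counted from the separated molecules. The blind forecast that the two barriers would come out about the same holds: the barrier in electronic energy above the separated molecules at ωB97M-V/def2-TZVP//B3LYP-D3(BJ)/def2-SVP in the gas phase on path 1, 9.7 kcal/mol, and that on path 2, 9.9 kcal/mol, are about the same.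

So what do the saddle points look like? In both transition states the reacting atoms form a ring of five atoms. Start with path 1, where you watch the contacts from the two ends of the chain. The calculation finds 2.27 Å for C8-C3 and 2.47 Å for N9-C2 at the transition state of path 1. Now turn to path 2, where the same two ends meet the alkene carbons the other way round. There the optimised structure has 2.28 Å for C8-C2 and 2.45 Å for N9-C3 at the transition state of path 2.

How far have the bonds come at these points? By bond order is meant the Wiberg bond order in the IAO basis, at B3LYP-D3(BJ)/def2-SVP. The transition state is early in both paths, and the two paths are about the same in the mean share of their change in bond order that the two forming bonds have made and the synchronicity, all at the transition state.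

How far apart do the two barriers stand? The barrier in electronic energy above the separated molecules at ωB97M-V/def2-TZVP//B3LYP-D3(BJ)/def2-SVP in the gas phase of path 2 and that of path 1 lie 0.2 kcal/mol apart, which counts as about the same. Path 1 and path 2 lie too close to name a winner.

Now the two products, each with its finished ring. The reaction energy in electronic energy between the separate, relaxed molecules of the two sides at ωB97M-V/def2-TZVP//B3LYP-D3(BJ)/def2-SVP in the gas phase on path 1, -68.2 kcal/mol, and that on path 2, -67.9 kcal/mol, are about the same.

One final comparison takes you back to the barriers, this time on the geometries' own footing: the barrier in electronic energy above the separated molecules at B3LYP-D3(BJ)/def2-SVP in the gas phase on path 1, 6.3 kcal/mol, and that on path 2, 6.4 kcal/mol, are about the same.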